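The first reaction is `CC1(C)C[CH2:1][C:8]1=O.C[CH:4]=O>>CC(C)(C[CH2:1][C:4](C)=O)[CH:8]=O`, and the second reaction is `[C-:12]#[O+:11].C=[C:7](N)[N:3](C)C>>C=[C:7](N)[C:12](=[O:11])[N:3](C)C`. Between the opening of a cyclobutanone ring by acetaldehyde and the insertion of carbon monoxide into a carbon-nitrogen bond of an aminoalkene, which has the higher barrier in electronic energy, and how far apart do the two stand in free energy?

The ketone of the first reaction is `CC1(C)C[CH2:1][C:8]1=O`. Its ring holds four carbon atoms: one carbonyl carbon, one carbon bearing two methyl groups and two methylene carbons. C8 is the carbonyl carbon. It is bonded on one side to the carbon with the methyl groups and on the other to the methylene carbon C1. The partner is acetaldehyde, `C[CH:4]=O`, whose carbonyl carbon C4 carries a methyl group, the aldehyde hydrogen H4 and a doubly bonded oxygen.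

Four bonds change in this drawing. The ring bond C1-C8 breaks, and C4-H4 breaks. The new bond C1-C4 forms, and C8-H4 forms. Read atom by atom, C1 trades its bond to C8 for one to C4, and H4 passes from C4 to C8. The two carbonyl carbons change roles. C4 enters the drawing in an aldehyde and leaves it in a ketone, joined to its methyl group and to C1. C8 enters in a ketone and leaves in an aldehyde, joined to H4 and to the carbon with the two methyl groups. Each carbonyl oxygen stays on its own carbon, and the methyl groups take no part in any changing bond. The product is `CC(C)(C[CH2:1][C:4](C)=O)[CH:8]=O`, an open chain with a ketone at one end and an aldehyde at the other. Between the two carbonyl carbons run the carbon with the methyl groups and two methylene carbons. The ring of the starting ketone is gone.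

The second reaction starts from carbon monoxide, `[C-:12]#[O+:11]`, drawn with a triple bond between C12 and O11 and with a formal charge on each atom: minus on carbon, plus on oxygen. Its partner is `C=[C:7](N)[N:3](C)C`, an alkene whose inner carbon C7 bears three groups: a doubly bonded methylene, an amino group and a dimethylamino group with its nitrogen N3. Three bonds form or break in this drawing. N3-C7 breaks, C12-C7 forms and N3-C12 forms. The carbon of carbon monoxide ends up between C7 and N3. The link between C12 and O11 is drawn triple at the start and double at the end, and the formal charges are gone. In the product, `C=[C:7](N)[C:12](=[O:11])[N:3](C)C`, C12 is the carbonyl carbon of a dimethylamide group, and that group sits on C7. The methylene and the amino group remain on C7 in the drawing.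

Each product carries its oxygen atoms in carbonyl groups, and each drawing forms one new carbon-carbon bond. In the ring opening that bond joins a methylene carbon to a carbonyl carbon; in the insertion it joins an alkene carbon to the carbon of carbon monoxide. Two bonds form in each drawing. Two break in the ring opening and one in the insertion. The ring opening starts from a ring, and the insertion has no ring in any of its structures. H4 stands at two of the four bonds that change in the ring opening. In the insertion of carbon monoxide, the hydrogens on the amino group and the methylene carbon stand apart from the changing bonds. Side by side, one or more of the bonds that form or break in the first reaction end at a hydrogen atom, in the second reaction none does; both start from two molecules and end as one; the two are paired because their electronic barriers lie within 5.0 kcal/mol, their heavy atoms within three, they share no molecule and are not of one class.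

Each barrier is counted from the separated molecules; all stand at ωB97M-V/def2-TZVP on geometries from B3LYP-D3(BJ)/def2-SVP in the gas phase. Zero-point and thermal terms come from a frequency calculation at B3LYP-D3(BJ)/def2-SVP, at 298.15 K. For the first reaction, in kcal/mol: 67.8 in electronic energy, 67.8 with zero-point energy, 66.9 as an enthalpy, 81.2 as a free energy (harmonic, 1 atm), 79.1 as a free energy (low modes after Grimme, 1 M). From electronic energy to free energy, the second reaction's barrier in kcal/mol reads 71.6 (electronic energy), 71.6 (zero-point energy added), 70.8 (enthalpy), 82.1 (free energy, harmonic, 1 atm), 80.1 (free energy, low modes after Grimme, 1 M). At 298.15 K a move of the standard state from 1 atm to 1 M takes 1.9 kcal/mol (RT ln 24.46) off both free-energy barriers: two molecules become one saddle point in each reaction. What is left of the last step once the standard state is set aside, about -0.2 in the first reaction and about 0.0 kcal/mol in the second, is the low modes' treatment after Grimme.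

The second reaction's barrier is the higher by 3.8 kcal/mol in electronic energy; in free energy (low modes after Grimme, 1 M) no more than 1.0 kcal/mol lies between the two. Zero-point energy changes the first reaction's barrier less the second's by 0.0, the step to enthalpy by -0.1, the step to free energy by +3.0 and the last step by -0.1 kcal/mol: +2.8 kcal/mol in all, from -3.8 kcal/mol in electronic energy to -1.0 kcal/mol in free energy (low modes after Grimme, 1 M); a plus raises the first reaction's barrier against the second's. The largest of the four parts is that of the step to free energy; that step leads in 42 of every 100 pairs of this kind (a hydrogen at the changing bonds in one reaction alone; both from two molecules to one) chosen as this one is, computed alike, in which one step leads at all. Going from enthalpy to free energy (harmonic, 1 atm) moves the first reaction's barrier by +14.3 and the second reaction's by +11.3 kcal/mol: the first reaction's step is the higher by 3.0 kcal/mol. Of the first reaction's step of +14.3 kcal/mol from enthalpy to free energy (harmonic, 1 atm), translation gives +10.8, rotation +5.8, the vibrations -2.3 kcal/mol. The second reaction: translation +10.5, rotation +2.9, vibrations -2.1 kcal/mol: together the step of +11.3 kcal/mol from enthalpy to free energy (harmonic, 1 atm). The gap between the two steps comes from the motion of whole molecules (translation and rotation), 3.2 kcal/mol; 0.2 kcal/mol of it is taken back by the vibrations; in 82 of 100 pairs of this kind in which this step leads the larger of the two differences comes from the motion of whole molecules. This pair's two zero-point steps are about the same; in 67 of 100 pairs of this kind the zero-point step is the lower where a hydrogen is among the atoms whose bonds form or break; this share is counted over all pairs of the kind, and asks only which zero-point step is the lower.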